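The first thought on seeing these structures would go to the allyl group on the oxygen atom of the benzene ring. The step as drawn is `CC(C)Oc1c[cH:11][cH:5][cH:4][c:6]1[O:1][CH2:8][CH:10]=[CH2:9]>>CC(C)OC1=C[CH:11]=[CH:5][C@H:4]([CH2:9][CH:10]=[CH2:8])[C:6]1=[O:1]`. The step drawn here, read from left to right, is a Claisen-type [3,3]-sigmatropic rearrangement of an allyl vinyl or allyl aryl ether, sulfide or amine. On the left, O1 stands on C6 and carries the allyl chain through C8, with the double bond between C10 and C9 at its far end. C6 has C4 as one ring neighbour, and the isopropoxy group stands on its other ring neighbour. On the right, C9 is bonded to C4, and O1 is the oxygen of a ketone at C6. So C4-C9 forms and O1-C8 breaks. C6-O1 and C8-C10 rise to double bonds, while C10-C9 and C4-C6 drop to single bonds. Further round the ring, C4-C5 drops to a single bond and C5-C11 rises to a double bond.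

The forecaster pictured a cyclic array of six atoms, three from the ring side and three from the allyl side. The forecaster reasoned that the isopropoxy group would leave C4 unblocked. It reasoned that this group would donate electron density into the ring and, mistakenly, that this would enrich C4 slightly; in fact C4 is meta to the group, whose donation goes to the ortho and para carbons. On that premise, the donation should help the forming bond, and the barrier should be a little lower than in the parent allyl phenyl ether. The forecaster argued that losing the aromatic ring should still make the step demanding. The forecaster expected a transition state with the carbon-oxygen bond stretched beyond its normal length and the new carbon-carbon bond still long. The forecaster judged the position of the transition state central, since the cost of the lost ring should be largely paid there and both bonds should be partly made and broken.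

The energies need a convention: the level is ωB97M-V/def2-TZVP//B3LYP-D3(BJ)/def2-SVP in the gas phase and the energies are given in electronic energy, unless something else is named; a barrier is counted from the minimum at the reactant end of the path. For the overall step, the calculation gives a reaction energy in electronic energy between the minima at the two ends of the path at ωB97M-V/def2-TZVP//B3LYP-D3(BJ)/def2-SVP in the gas phase that comes to 8.7 kcal/mol. The climb itself comes out as a barrier in electronic energy above the minimum at the reactant end of the path at ωB97M-V/def2-TZVP//B3LYP-D3(BJ)/def2-SVP in the gas phase that comes to 37.3 kcal/mol. The blind forecast of 31.0 kcal/mol for the barrier in electronic energy above the minimum at the reactant end of the path at ωB97M-V/def2-TZVP//B3LYP-D3(BJ)/def2-SVP in the gas phase lies 6.3 kcal/mol under the calculated value.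

The geometry of the saddle point comes next. At the transition state, the six atoms of the ring in which the bonds form and break lie roughly as in the chair form of cyclohexane. The optimised product has C4-C9 measuring 1.57 Å at the product end of the path, and the optimised saddle point has C4-C9 measuring 2.23 Å at the transition state. The forecast of 2.20 Å for C4-C9 is 0.03 Å shorter than the calculated value and counts as a hit. The bond to the oxygen atom starts from O1-C8 measuring 1.43 Å at the reactant end of the path and stands in the saddle-point geometry at O1-C8 measuring 2.14 Å at the transition state. The forecast of 2.00 Å for O1-C8 is 0.14 Å shorter than the calculated value and counts as a hit.

How far each bond has changed calls for a second convention: the bond orders are of Wiberg's kind, in the IAO basis and the charges are IAO charges, at B3LYP-D3(BJ)/def2-SVP. The two bonds drawn as forming and breaking appear in the computed structure as C4-C9 with a bond order of 0.36 at the transition state and O1-C8 with a bond order of 0.28. The remaining ring bonds appear as C6-O1 with a bond order of 1.48, C8-C10 with a bond order of 1.52, C4-C6 with a bond order of 1.19. The allyl chain also carries C10-C9 with a bond order of 1.43. Outside the ring of six atoms stand C4-C5 with a bond order of 1.25 and C5-C11 with a bond order of 1.58. The charges on the atoms of the breaking bond begin at -0.36 e on O1 at the reactant end of the path and -0.04 e on C8. In the saddle-point structure they stand at -0.43 e on O1 at the transition state and -0.16 e on C8.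

C4-C9 has covered 38% of the way to its product bond order, and O1-C8 has covered 70% of the way to its product bond order. At the transition state, C4-C9 is less advanced than O1-C8. As for the course of the reaction, the path runs in one stage. The two forming and breaking bonds have made 54% of their change in bond order on average at the transition state. The blind forecast that the transition state would be central holds: the transition state is central.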